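Which bonds change in `CC[S:6]([CH2:4][CH3:5])=[N:3]S(=O)(=O)CC(=O)OC>>[CH2:5]=[CH2:4].CC[S:6][NH:3]S(=O)(=O)CC(=O)OC`, and how high is the barrier of this step?

H5-N3 has to be made, while H5-C5 and C4-S6 have to be broken. As drawn, from left to right, this step is a syn elimination of a sulfilimine over five centres, the nitrogen taking the beta hydrogen, giving an alkene and a sulfenamide. The reactant, `CC[S:6]([CH2:4][CH3:5])=[N:3]S(=O)(=O)CC(=O)OC`, is a sulfilimine: S6 carries two ethyl groups and a double bond to N3. N3 has no hydrogen in the reactant and bears a sulfonyl group, whose sulfur holds a methylene carbon with a methyl ester on it. The ethyl group that reacts is the one joined to S6 through C4; C5 is its methyl end, and H5 is one of the three hydrogens on C5. One molecule goes in and two come out: ethene, `[CH2:5]=[CH2:4]`, and the sulfenamide, `CC[S:6][NH:3]S(=O)(=O)CC(=O)OC`. In these products C5-C4 rises to a double bond, N3 bears the former H5, and S6, now with one carbon on it, is joined to N3 by a single bond.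

Gas phase, electronic energies, barriers from the reactant at its lowest located minimum; the geometries come from B3LYP-D3(BJ)/def2-SVP. The barrier of this step: 22.0 kcal/mol at B3LYP-D3(BJ)/def2-SVP; 33.1 kcal/mol at ωB97M-V/def2-TZVP; the move, +11.1 kcal/mol. Over 95 steps of the class, computed alike, that change has a median of +11.3 kcal/mol; its middle eight tenths run from +9.9 kcal/mol to +12.2 kcal/mol: this step lies inside that span. The rule to carry over to a next step of this class computed alike: barrier at B3LYP-D3(BJ)/def2-SVP plus the class's median gives the barrier at ωB97M-V/def2-TZVP, within 1.4 kcal/mol for eight of ten or more of the steps counted. By themselves this step's two barriers differ by 11.1 kcal/mol; after the median is added the sum, 33.3 kcal/mol, stands 0.2 kcal/mol away, within the allowance. This step is itself among the 95 steps counted.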